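On seeing the structures, the forecaster thought of a ring opening tied to a hydrogen shift. The starting material is `[CH:9]#[C:6][CH:3]1C[CH2:2]1`, a three-membered carbon ring carrying a terminal alkyne on C3, and the labelled reaction is `C1[CH2:2][CH:3]1[C:6]#[CH:9]>>C([CH3:2])[C-:3]=[C:6]=[CH+:9]`. Reading the drawing is simple enough. The ring bond C3-C2 breaks. The hydrogen H3 leaves C3, where C3-H3 breaks, and it lands on the neighbouring methylene carbon, where C2-H3 forms. The three reacting atoms C2, C3 and H3 make up a triangle of their own, with the hydrogen passing across the very bond that opens. What remains is an open chain, `[CH+:9]=[C:6]=[C-:3]C[CH3:2]`, drawn with a formal negative charge on C3 and a formal positive charge on C9.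

The forecaster reasoned that this product would be a very costly species next to an ordinary alkyne. It reasoned that the weakened ring bond would help somewhat, but that the main price would be turning the alkyne into a carbene-like unit while a strong bond from carbon to hydrogen is given up. The forecaster held that the ethynyl group would do little for C3 and that nothing would support C9, but it was probably mistaken about C3, which the ethynyl group stabilises by conjugation. From so costly a product the forecaster inferred that the transition state should look like the product. The ring bond was expected to be largely gone and stretched a long way, and the new bond to H3 was expected to be close to its final length. The barrier was expected to be set mostly by the cost of making the product, and it should therefore exceed that of an ordinary opening of such a ring.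

Now to the geometry that the calculation gives. At the start it finds C3-C2 measuring 1.52 Å at the reactant end of the path and C3-H3 measuring 1.10 Å. The saddle point shows lengths of 1.23 Å for C2-H3 and 1.43 Å for C3-H3 and 1.88 Å for C3-C2 at the transition state. The hydrogen sits between its two carbons, and C3-H3 at the transition state, 1.43 Å, is longer than C2-H3, 1.23 Å. How far have the bonds changed at that point? A word on the measures used: the bond orders are of Wiberg's kind, in the IAO basis and the charges are IAO charges, at B3LYP-D3(BJ)/def2-SVP. By that count the calculation gives C2-H3 with a bond order of 0.56 at the transition state, C3-H3 with a bond order of 0.34 and C3-C2 with a bond order of 0.44. Over the whole triangle, the three forming and breaking bonds have made 58% of their change in bond order on average. The calculation also gives a synchronicity of 0.96 at the transition state, and the path has a single stage.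

That leaves the energies, and a convention for them: unless something else is named, an energy here is an electronic energy at ωB97M-V/def2-TZVP on geometries from B3LYP-D3(BJ)/def2-SVP in the gas phase, and a barrier is counted from the minimum at the reactant end of the path. For the product, the calculation gives a reaction energy of 54.9 kcal/mol in electronic energy between the minima at the two ends of the path at ωB97M-V/def2-TZVP//B3LYP-D3(BJ)/def2-SVP in the gas phase. For the climb to the saddle point, it gives a barrier of 66.6 kcal/mol in electronic energy above the minimum at the reactant end of the path at ωB97M-V/def2-TZVP//B3LYP-D3(BJ)/def2-SVP in the gas phase.

The guesses can now be taken one at a time. On the new bond to hydrogen: the blind forecast of 1.25 Å for C2-H3 at the transition state came out 0.02 Å too long, which counts as a hit. On the opening ring bond: the forecast of 2.15 Å for C3-C2 came out 0.27 Å too long. On where the saddle point lies along the path: the blind forecast that the transition state would be late does not hold: the transition state is central. On the height of the climb: the blind forecast of 72.0 kcal/mol for the barrier in electronic energy above the minimum at the reactant end of the path at ωB97M-V/def2-TZVP//B3LYP-D3(BJ)/def2-SVP in the gas phase came out 5.4 kcal/mol too high.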